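Notes on this step, structures first. The reactant is `Fc1cc(F)cc([C:6]2=[C:3](C(F)(F)F)[C@H:2]3CC[C@@H:4]2[C:8]3=[O:1])c1`. C8 is the carbonyl carbon: it carries O1 and is bonded to the two bridgeheads C2 and C4, and to nothing else. Next to C2 sits C3, which bears the trifluoromethyl group. Next to C4 sits C6, which bears the difluorophenyl ring. C3 and C6 are joined by the drawn double bond, so each bridgehead has one alkene carbon as a neighbour, and the two neighbours carry very different groups. Three bridges span the two bridgeheads: the lone carbonyl carbon, a saturated two-carbon chain and the two alkene carbons. Leave the carbonyl bridge out and the other two bridges already make a six-membered ring with the bridgeheads.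

The whole step as drawn: `Fc1cc(F)cc([C:6]2=[C:3](C(F)(F)F)[C@H:2]3CC[C@@H:4]2[C:8]3=[O:1])c1>>[O+:1]#[C-:8].Fc1cc(F)cc([C:6]2=[CH:4]CC[CH:2]=[C:3]2C(F)(F)F)c1`.

As drawn, from left to right, this step is a cheletropic loss of carbon monoxide from a cyclic ketone to a diene.

Reading the two sides against each other: C4-C8 and C2-C8 break, and C8 leaves with O1 as carbon monoxide, `[C-]#[O+]`, drawn with a triple bond. In the ring that stays, C3-C2 rises to a double bond, C4-C6 rises to a double bond, and C6-C3 drops to a single bond. What remains is the diene `Fc1cc(F)cc(C2=CCCC=C2C(F)(F)F)c1`.

Now what one could say before any calculation. The forecaster reasoned that the bridge geometry would let both bonds to C8 stretch in a single event with no intermediate. The forecaster judged the barrier from the opening of the cage, the conjugated diene and the very stable small molecule that leaves. The forecaster pictured one saddle with the bonds stretched part of the way, so it judged the transition state to be central.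

The two bonds to C8 were expected to differ. Stretching C2-C8 first would place electron deficiency at C2 and spread it across C3 to C6, and the aryl ring on C6 should stabilise that end. The other order would put the trifluoromethyl group at an end of the allylic system and the aryl ring at its centre, and the forecaster judged that less favourable. The forecaster concluded that C2-C8 would run ahead of C4-C8 inside the one event.

Now the path itself. Barriers are counted from the minimum at the reactant end of the path; unless something else is named they are given in electronic energy, in the gas phase, at B3LYP-D3(BJ)/def2-SVP. By bond order is meant the Wiberg bond order in the IAO basis, by charge the IAO charge. The thing to watch all the way along is the pair of bonds that hold C8 in the cage, C4-C8 and C2-C8. Take a point on the climb: 23% into the stretch of the path in which the bonds change, the electronic energy at B3LYP-D3(BJ)/def2-SVP in the gas phase stands at 24.0 kcal/mol above the minimum at the reactant end of the path; C4-C8 is 1.86 Å long (bond order 0.69), C2-C8 is 1.80 Å long (0.73).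

Where does the transition state lie? The transition state comes at 50% of the stretch of the path in which the bonds change. And what do the two bonds to C8 look like at that saddle? 50% into the stretch of the path in which the bonds change, the electronic energy at B3LYP-D3(BJ)/def2-SVP in the gas phase stands at 35.9 kcal/mol above the minimum at the reactant end of the path; C4-C8 is 2.13 Å long (bond order 0.38), C2-C8 is 2.09 Å long (0.40).

How high is the saddle? The calculation gives a 35.9 kcal/mol barrier in electronic energy above the minimum at the reactant end of the path at B3LYP-D3(BJ)/def2-SVP in the gas phase. Beside it stands a 38.5 kcal/mol barrier in electronic energy above the minimum at the reactant end of the path at ωB97M-V/def2-TZVP//B3LYP-D3(BJ)/def2-SVP in the gas phase. The blind forecast of 20.0 kcal/mol for the barrier in electronic energy above the minimum at the reactant end of the path at B3LYP-D3(BJ)/def2-SVP in the gas phase lies 15.9 kcal/mol under the calculated value.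

Next, the place of the saddle on the path. The blind forecast that the transition state would be central holds: judged by how far the bond changes have come, the transition state is central.

Which of the two bonds to C8 moves first, if either? Start at the saddle: at the transition state, C4-C8 and C2-C8 are about equally far along. Then the midpoint of each bond's change: C4-C8 is half changed at 44% of the stretch of the path in which the bonds change, and C2-C8 is half changed at 46% of that stretch. The blind forecast that C2-C8 would change before C4-C8 along the path does not hold: along the path C4-C8 and C2-C8 change together.

As for the shape of the whole event, the forecast that the path would run in one stage holds: along the path the bonds change in one stage.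

The last thing to look at on this stretch is what remains of the two bonds holding the carbonyl unit to the ring. Here 99% into the stretch of the path in which the bonds change, the electronic energy at B3LYP-D3(BJ)/def2-SVP in the gas phase stands at 21.0 kcal/mol above the minimum at the reactant end of the path; C4-C8 is 2.64 Å long (bond order 0.05), C2-C8 is 2.63 Å long (0.05).

The point at 99% of that stretch is not the path's end: its energy stands 12.5 kcal/mol above the minimum at the product end of the path. For the step as a whole the calculation has an 8.5 kcal/mol reaction energy in electronic energy between the minima at the two ends of the path at B3LYP-D3(BJ)/def2-SVP in the gas phase.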